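`[CH2:3]=[N+:4]=[N-:6].Fc1c(F)c(F)c([C:1]#[CH:8])c(F)c1F`

Two bonds have to be made, C3-C1 and N6-C8, in the step `[CH2:3]=[N+:4]=[N-:6].Fc1c(F)c(F)c([C:1]#[CH:8])c(F)c1F>>Fc1c(F)c(F)c([C:1]2=[CH:8][N:6]=[N:4][CH2:3]2)c(F)c1F`. As drawn, none is broken. C3-N4 drops to a single bond. C1-C8 is drawn triple on the left and double on the right. N4-N6 is drawn double on both sides. C3 and N6 are the two ends of one reactant, and C1 and C8 are the two joined carbons of the other.

As drawn, from left to right, this step is a 1,3-dipolar cycloaddition of a diazo compound to an alkyne.

On the left, C3 is the methylene carbon of `[CH2:3]=[N+:4]=[N-:6]`, with its two hydrogens. N4 stands in the middle of that chain of three atoms and bears the formal plus charge, and N6 at its other end bears the formal minus charge. In `[CH:8]#[C:1]c1c(F)c(F)c(F)c(F)c1F`, C1 carries the ring with five fluorine atoms and C8 carries the one hydrogen. On the right both formal charges are gone. C3 is joined to N4 and to C1, N6 to N4 and to C8, and a five-membered ring has closed beside the fluorinated ring. C8 keeps its hydrogen, C3 keeps both of its own, and the fluorinated ring stays on C1.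

All of that can be read from the drawing. The energies and bond orders have to come from the calculation. What follows is electronic energy at B3LYP-D3(BJ)/def2-SVP in the gas phase wherever nothing else is named, with each barrier counted from the complex of the two partners. Bond orders are Wiberg bond orders in the IAO basis.

How far apart do C3 and C1 stand, and N6 and C8, near the start of the stretch in which the bonds change?

2% into the stretch of the path in which the bonds change, the electronic energy at B3LYP-D3(BJ)/def2-SVP in the gas phase stands at 9.6 kcal/mol above the complex of the two partners; C3-C1 is 2.65 Å long (bond order 0.06), N6-C8 is 2.56 Å long (0.07).

How high does the path climb above the complex?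

In the calculation the step has a barrier of 17.2 kcal/mol in electronic energy above the complex of the two partners at B3LYP-D3(BJ)/def2-SVP in the gas phase. Beside it stands a barrier of 18.7 kcal/mol in electronic energy above the complex of the two partners at ωB97M-V/def2-TZVP//B3LYP-D3(BJ)/def2-SVP in the gas phase.

Where on the path does the transition state lie?

The transition state lies at 32% of the stretch of the path in which the bonds change.

And how far have the bond changes come at that point?

Judged by how far the bond changes have come at the transition state, 26% on average (under 40% early, over 60% late), the transition state is early; the per cent of the stretch says where it lies on the way, which is another measure. Along the path the bonds change in one stage.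

What do C3-C1 and N6-C8 look like at a point beyond the transition state?

74% into the stretch of the path in which the bonds change, the electronic energy at B3LYP-D3(BJ)/def2-SVP in the gas phase stands at 15.5 kcal/mol below the complex of the two partners; C3-C1 is 1.71 Å long (bond order 0.88), N6-C8 is 1.87 Å long (0.79). At 74% of that stretch the path is not yet at its end: the energy there lies 36.6 kcal/mol above the minimum at the product end of the path. The step has a reaction energy of -52.1 kcal/mol in electronic energy between the minima at the two ends of the path at B3LYP-D3(BJ)/def2-SVP in the gas phase.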